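Notes to self on the ring closure `Cl[C:3]#[N+:5][O-:7].COC(=O)[C:4]#[C:1]C(F)(F)F>>COC(=O)[c:4]1[o:7][n:5][c:3](Cl)[c:1]1C(F)(F)F`. Start with what sits where. In `Cl[C:3]#[N+:5][O-:7]` the carbon C3 carries a chlorine and is triply bonded to N5, which bears the formal positive charge; O7 at the end bears the negative one. In `COC(=O)[C:4]#[C:1]C(F)(F)F` the triple bond C1-C4 has a trifluoromethyl group on C1 and a methyl ester group on C4. So both alkyne carbons are substituted, and each end of the three-atom unit C3, N5, O7 has to find one of them.

In the product `COC(=O)[c:4]1[o:7][n:5][c:3](Cl)[c:1]1C(F)(F)F` the pairing is plain to read. C3-C1 forms, which puts the chlorine-bearing carbon next to the carbon with the trifluoromethyl group. O7-C4 forms, which puts the oxygen next to the carbon with the ester group. Two bonds form and none is drawn as broken. At the saddle point the reacting atoms make a ring of five atoms: C3, N5, O7, C4 and C1.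

The saddle point and the minima on both sides were optimised at B3LYP-D3(BJ)/def2-SVP in the gas phase; every other level here is a single point on those structures. The open questions: how high is the barrier at the level of the geometries, and what does each other level make of this saddle point?

Convention before any energy: barriers are counted from the separated molecules; unless something else is named they are given in electronic energy, in the gas phase, at B3LYP-D3(BJ)/def2-SVP. At the geometries' own level the calculation finds a barrier in electronic energy above the separated molecules at B3LYP-D3(BJ)/def2-SVP in the gas phase that comes to 2.7 kcal/mol. Across the whole step it has a reaction energy of -92.9 kcal/mol in electronic energy between the separate, relaxed molecules of the two sides at B3LYP-D3(BJ)/def2-SVP in the gas phase.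

Now the other levels, name by name. Next in line is a barrier in electronic energy above the separated molecules at B3LYP-D3(BJ)/6-31G(d)//B3LYP-D3(BJ)/def2-SVP in the gas phase that comes to 0.8 kcal/mol. As for the shift, going from B3LYP-D3(BJ)/def2-SVP to B3LYP-D3(BJ)/6-31G(d)//B3LYP-D3(BJ)/def2-SVP, in electronic energy in the gas phase, lowers the barrier, counted from the separated molecules, by 1.9 kcal/mol. The companion value for the whole step is a reaction energy of -97.7 kcal/mol in electronic energy between the separate, relaxed molecules of the two sides at B3LYP-D3(BJ)/6-31G(d)//B3LYP-D3(BJ)/def2-SVP in the gas phase.

Then comes a barrier in electronic energy above the separated molecules at B3LYP/6-31G(d)//B3LYP-D3(BJ)/def2-SVP in the gas phase that comes to 7.1 kcal/mol. Against the home level, going from B3LYP-D3(BJ)/def2-SVP to B3LYP/6-31G(d)//B3LYP-D3(BJ)/def2-SVP, in electronic energy in the gas phase, raises the barrier, counted from the separated molecules, by 4.5 kcal/mol. For the step as a whole I note a reaction energy of -90.8 kcal/mol in electronic energy between the separate, relaxed molecules of the two sides at B3LYP/6-31G(d)//B3LYP-D3(BJ)/def2-SVP in the gas phase.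

The two remaining single points come next, beginning with a barrier in electronic energy above the separated molecules at M06-2X/6-31G(d)//B3LYP-D3(BJ)/def2-SVP in the gas phase that comes to 5.9 kcal/mol. Here going from B3LYP-D3(BJ)/def2-SVP to M06-2X/6-31G(d)//B3LYP-D3(BJ)/def2-SVP, in electronic energy in the gas phase, raises the barrier, counted from the separated molecules, by 3.2 kcal/mol. Beside it stands a reaction energy of -102.5 kcal/mol in electronic energy between the separate, relaxed molecules of the two sides at M06-2X/6-31G(d)//B3LYP-D3(BJ)/def2-SVP in the gas phase.

The remaining entry is a barrier in electronic energy above the separated molecules at M06-2X/def2-TZVP//B3LYP-D3(BJ)/def2-SVP in the gas phase that comes to 10.1 kcal/mol. Its partner is a reaction energy of -92.2 kcal/mol in electronic energy between the separate, relaxed molecules of the two sides at M06-2X/def2-TZVP//B3LYP-D3(BJ)/def2-SVP in the gas phase. For the shift, going from B3LYP-D3(BJ)/def2-SVP to M06-2X/def2-TZVP//B3LYP-D3(BJ)/def2-SVP, in electronic energy in the gas phase, raises the barrier, counted from the separated molecules, by 7.5 kcal/mol.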